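Exam question: which bonds change in the step `C[C:4](C)([C:7]#[CH:1])[O:9][S@:3](=O)c1cccc(F)c1>>C[C:4](C)=[C:7]=[CH:1][S:3](=O)(c1cccc(F)c1)=[O:9]`, what does its transition state look like, and how high is its barrier?

C1-S3 has to form and C4-O9 has to break. The step drawn here, read from left to right, is a [2,3] rearrangement of a propargyl sulfinate to an allenyl sulfone.

On the left, C4 carries two methyl groups and is bonded to both C7 and O9. S3 carries the fluorophenyl ring and an oxo oxygen as well as O9. C1 is the end of the alkyne and carries one hydrogen. On the right, C1 carries S3, C7 sits between C1 and C4, and S3 holds O9 as a second oxo oxygen. As drawn, C7-C4 rises to a double bond and O9-S3 rises to a double bond, while C1-C7 goes from triple to double. The chain C1, C7, C4, O9, S3 closes on itself through the new bond, and at the transition state the reacting atoms form a ring of five atoms.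

Two questions follow from these structures. How long are C1-S3 and C4-O9 at the transition state, and which of them has come further? And what happens to the charges on S3 and O9, the two atoms whose bond gains double-bond character?

Bond orders are Wiberg bond orders in the IAO basis and charges are IAO charges, at B3LYP-D3(BJ)/def2-SVP.

The optimised saddle point has 2.39 Å for C1-S3 and 1.93 Å for C4-O9 at the transition state, with a single imaginary frequency of 325i cm-1. The reference lengths for these two bonds are C4-O9 at 1.45 Å at the reactant end of the path and C1-S3 at 1.80 Å at the product end of the path. In bond orders, the saddle point has a bond order of 0.26 for C1-S3 at the transition state and a bond order of 0.42 for C4-O9. Along the chain, the same structure shows a bond order of 1.29 for C7-C4, a bond order of 2.44 for C1-C7 and a bond order of 0.96 for O9-S3.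

C1-S3 has made 35% of its change in bond order, and C4-O9 has made 54% of its change in bond order. Comparing the two, C4-O9 is further along than C1-S3 at the transition state. On average the two forming and breaking bonds stand at 44% of their change in bond order at the transition state, and the transition state is central. Over the whole path, the path runs in one stage.

For the sulfur, the calculation sets S3 with a charge of 1.24 e at the reactant end of the path beside S3 with a charge of 1.47 e at the transition state. For the oxygen, the same comparison has O9 with a charge of -0.57 e at the reactant end of the path and O9 with a charge of -0.74 e at the transition state.

That leaves the energy: how high is the climb, and where does the step end? What follows is electronic energy at ωB97X-D/def2-SVP on geometries from B3LYP-D3(BJ)/def2-SVP in the gas phase, with each barrier counted from the minimum at the reactant end of the path, wherever nothing else is named. The climb comes out as a 35.3 kcal/mol barrier in electronic energy above the minimum at the reactant end of the path at ωB97X-D/def2-SVP//B3LYP-D3(BJ)/def2-SVP in the gas phase. The step closes with a reaction energy that comes to -3.3 kcal/mol in electronic energy between the minima at the two ends of the path at ωB97X-D/def2-SVP//B3LYP-D3(BJ)/def2-SVP in the gas phase. A basis as small as def2-SVP describes oxidised sulfur poorly. With the geometries unchanged, a better level, ωB97M-V/def2-TZVP, gives this step a barrier of 30.4 kcal/mol and a reaction energy of -13.4 kcal/mol.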